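`Br[C:4]([CH:1]=[CH2:7])=[CH2:9].COC[CH:6]=[O:3]`

Student: How much does the barrier of this cycloaddition depend on the level at which I quote it?

Tutor: Look at the ring of atoms in which the bonds change. At the saddle point the reacting atoms C7, C1, C4, C9, O3 and C6 form a ring of six, in the endo arrangement. Four of them belong to the diene `[CH2:7]=[CH:1][C:4](=[CH2:9])Br`, which carries bromine on C4. The other two are the aldehyde carbon and oxygen of `COC[CH:6]=[O:3]`, whose C6 bears the methoxymethyl group. With labels the whole step is `Br[C:4]([CH:1]=[CH2:7])=[CH2:9].COC[CH:6]=[O:3]>>COC[C@H:6]1[CH2:7][CH:1]=[C:4](Br)[CH2:9][O:3]1`.

Now read the changes off the drawing. C7-C6 forms and C9-O3 forms, two new bonds that close the ring of the product `COC[C@H:6]1[CH2:7][CH:1]=[C:4](Br)[CH2:9][O:3]1`. C7-C1 drops to a single bond, and C4-C9 drops to a single bond as well. C1-C4 rises to a double bond. C6-O3 drops to a single bond.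

How high is the saddle point above the two molecules, and what does each level make of it? An energy needs its convention spelled out beforehand: what follows is electronic energy at B3LYP-D3(BJ)/def2-SVP in the gas phase wherever nothing else is named, with each barrier counted from the separated molecules. The saddle point and the minima on both sides were optimised at that level, and every other level is a single point on those structures.

The geometry's own level yields a 17.9 kcal/mol barrier in electronic energy above the separated molecules at B3LYP-D3(BJ)/def2-SVP in the gas phase. For the product side the same level has a -30.3 kcal/mol reaction energy in electronic energy between the separate, relaxed molecules of the two sides at B3LYP-D3(BJ)/def2-SVP in the gas phase.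

What part of that barrier belongs to the dispersion term? Here, at B3LYP-D3(BJ)/def2-SVP, in electronic energy, the D3(BJ) dispersion term lowers the barrier, counted from the separated molecules, by 7.4 kcal/mol. With the term taken out, the calculation finds a 25.3 kcal/mol barrier in electronic energy above the separated molecules at B3LYP/def2-SVP//B3LYP-D3(BJ)/def2-SVP in the gas phase.

Next, keep that uncorrected method and exchange the basis set. The result is a 24.3 kcal/mol barrier in electronic energy above the separated molecules at B3LYP/6-31G(d)//B3LYP-D3(BJ)/def2-SVP in the gas phase. As a shift, set against B3LYP-D3(BJ)/def2-SVP, B3LYP/6-31G(d)//B3LYP-D3(BJ)/def2-SVP raises the barrier, counted from the separated molecules, by 6.4 kcal/mol, both in electronic energy in the gas phase.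

Then comes the other method, with its dispersion term and the basis set of the geometry. It returns a 15.7 kcal/mol barrier in electronic energy above the separated molecules at PBE0-D3(BJ)/def2-SVP//B3LYP-D3(BJ)/def2-SVP in the gas phase. Here set against B3LYP-D3(BJ)/def2-SVP, PBE0-D3(BJ)/def2-SVP//B3LYP-D3(BJ)/def2-SVP lowers the barrier, counted from the separated molecules, by 2.1 kcal/mol, both in electronic energy in the gas phase.

What remains is that same method with the triple-zeta basis set, where set against B3LYP-D3(BJ)/def2-SVP, PBE0-D3(BJ)/def2-TZVP//B3LYP-D3(BJ)/def2-SVP moves the barrier, counted from the separated molecules, by 0.7 kcal/mol, which counts as about the same, both in electronic energy in the gas phase.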